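`C[C:8](=[CH2:6])[CH-:1][N+:5](c1ccc(C#N)cc1)=[CH2:2]`

What does the drawn step make of its open-chain reactant, atom by atom and bond by bond? A para-cyanophenyl group sits on N5 and a methyl group on C8 in the reaction as drawn, `C[C:8](=[CH2:6])[CH-:1][N+:5](c1ccc(C#N)cc1)=[CH2:2]>>C[C:8]1=[CH:1][N:5](c2ccc(C#N)cc2)[CH2:2][CH2:6]1`. The step drawn here, read from left to right, is a 1,5-electrocyclisation of a C-vinyl azomethine ylide.

The left-hand molecule is an open chain whose reacting stretch runs through five atoms: C6, C8, C1, N5 and C2. It carries a formal positive charge on N5 and a formal negative charge on C1, and the two cancel to give a neutral molecule. C1 bears one hydrogen. C2 and C6 are methylene ends with two hydrogens each, C2 double-bonded to N5 and C6 double-bonded to C8.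

The right-hand molecule is a five-membered ring of one nitrogen and four carbons, with no formal charge on any atom. The new bond is C2-C6, which joins the two methylene ends. In the same step N5-C2 drops to a single bond, C8-C6 drops to a single bond, and C1-C8 rises to a double bond. No pair of bonded atoms comes apart. N5 is bonded on the right to three carbons by single bonds: C1, C2 and the ring carbon of the aryl group.

The comparison is of electronic energies in the gas phase; the geometries come from B3LYP-D3(BJ)/def2-SVP and stay the same at both levels; reaction energies are differences between the reactant and the product, each at its lowest located minimum. This step's reaction energy is -49.7 kcal/mol at B3LYP-D3(BJ)/def2-SVP and -45.9 kcal/mol at B3LYP-D3(BJ)/def2-TZVP: the reaction energy shifts by +3.8 kcal/mol. Over 124 counted steps of this class, the shift has a median of +2.9 kcal/mol, eight of ten from +2.3 kcal/mol to +3.9 kcal/mol; this step is among those counted and lies inside that span. For a further step of this class, add 2.9 kcal/mol to its reaction energy at B3LYP-D3(BJ)/def2-SVP to estimate the one at B3LYP-D3(BJ)/def2-TZVP, allowing 1.0 kcal/mol, that span's farthest reach from its median; the margin tells how well the one level can stand in for the other in this class, not how accurate either is. This step by the rule: -49.7 kcal/mol plus 2.9 kcal/mol comes to -46.8 kcal/mol; the value computed at B3LYP-D3(BJ)/def2-TZVP is -45.9 kcal/mol, a gap of 0.9 kcal/mol, inside the margin.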